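How far does the barrier of this step shift between the two calculations, and what should I allow for on the next step of its kind?

Begin with what sits at the reacting atoms in the drawing, `[CH:4]#[N+:1][CH2-:8].c1ccc(C[CH:3]=[CH2:2])cc1>>c1ccc(C[C@@H:3]2[CH2:8][N:1]=[CH:4][CH2:2]2)cc1`. The step drawn here, read from left to right, is a 1,3-dipolar cycloaddition of a nitrile ylide to an alkene.

The nitrile ylide `[CH:4]#[N+:1][CH2-:8]` is a chain of three heavy atoms. C4 carries one hydrogen and a triple bond to N1, N1 carries the formal positive charge, and C8 is a methylene end with the formal negative charge. The alkene `c1ccc(C[CH:3]=[CH2:2])cc1` has its double bond between C2, a bare methylene end, and C3, which carries one hydrogen and a benzyl group, and this puts the phenyl ring one carbon away from C3. Two bonds form, C4-C2 and C8-C3, each joining an end of the ylide to an end of the alkene, and C2-C3 drops to a single bond. The neutral product `c1ccc(C[C@@H:3]2[CH2:8][N:1]=[CH:4][CH2:2]2)cc1` has a new five-membered ring, closed through C2, C3, C8, N1 and C4. Its C4 keeps its hydrogen and now has a double bond to N1, and its C3 is a stereocentre.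

Geometries from B3LYP-D3(BJ)/def2-SVP; on them electronic energies in the gas phase, barriers from the separated molecules. -5.3 kcal/mol: by so much this step's barrier moves from B3LYP/def2-SVP, 11.1 kcal/mol, to B3LYP-D3(BJ)/def2-SVP, 5.8 kcal/mol. The class's own record, 105 steps computed alike: a median move of -7.1 kcal/mol, eight of ten from -8.1 kcal/mol to -6.3 kcal/mol: this step lies over the upper end of that span. An estimate for a next step of the class computed alike: its barrier at B3LYP/def2-SVP and the class's median on top, 1.0 kcal/mol either way, for the barrier at B3LYP-D3(BJ)/def2-SVP; eight of ten or more of the counted steps bear that out. If nothing is added, this step's barrier at B3LYP/def2-SVP is 5.3 kcal/mol off the one at B3LYP-D3(BJ)/def2-SVP; with the median added the sum reads 4.0 kcal/mol and misses by 1.8 kcal/mol: outside the allowance. None of the 105 steps counted is this step.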